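What can be read off the drawings before any energy is asked for? In `CC[CH:7]=[N+:8]=[N-:2]` the carbon C7 bears an ethyl group and a hydrogen, and it is joined through N8 to the terminal nitrogen N2. In `CN(C)[CH:3]=[CH2:5]` the dimethylamino group sits on C3, while C5 is an unsubstituted methylene end. In the same step C7-C3 forms and N2-C5 forms, and the product `CC[C@@H:7]1[N:8]=[N:2][CH2:5][C@@H:3]1N(C)C` is a ring that has the ethyl and the dimethylamino group on neighbouring carbons.

How high should the climb be? The forecaster reasoned that diazo compounds of this kind rank among the reactive dipoles. It reasoned that an enamine would be a mismatched partner for a dipole that is itself nucleophilic, so that the orbital gap would be moderate. For the reaction energy, the forecaster argued that two pi bonds would be traded for two sigma bonds and that the diazo group should release stored energy. It thought that closing the ring and giving up the conjugation of the amine lone pair with the double bond would take some of that back.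

A number needs its convention before it means anything: energies are given in electronic energy at ωB97M-V/def2-TZVP//B3LYP-D3(BJ)/def2-SVP in the gas phase, unless something else is named, and a barrier is counted from the separated molecules. For this saddle point, where the reacting atoms form a ring of five, the calculation finds a barrier in electronic energy above the separated molecules at ωB97M-V/def2-TZVP//B3LYP-D3(BJ)/def2-SVP in the gas phase that comes to 20.0 kcal/mol. On the height of the climb, the blind forecast of 18.0 kcal/mol for the barrier in electronic energy above the separated molecules at ωB97M-V/def2-TZVP//B3LYP-D3(BJ)/def2-SVP in the gas phase was 2.0 kcal/mol too low, which counts as a hit. The blind forecast of -35.0 kcal/mol for the reaction energy in electronic energy between the separate, relaxed molecules of the two sides at ωB97M-V/def2-TZVP//B3LYP-D3(BJ)/def2-SVP in the gas phase was 0.1 kcal/mol too low, which counts as a hit.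

Which other numbers may call themselves the barrier of this same saddle point? Zero-point energy is the vibrational energy that a molecule keeps even in its lowest state. With it included, going from electronic energy to electronic energy with zero-point energy at B3LYP-D3(BJ)/def2-SVP in the gas phase raises the barrier, counted from the separated molecules, by 1.2 kcal/mol. What does the thermal correction bring? As computed, going from electronic energy to enthalpy at B3LYP-D3(BJ)/def2-SVP in the gas phase moves the barrier, counted from the separated molecules, by 0.5 kcal/mol, which counts as about the same. Then comes the free energy, where the saddle point shows a barrier in free energy (harmonic, 1 atm) above the separated molecules at ωB97M-V/def2-TZVP//B3LYP-D3(BJ)/def2-SVP in the gas phase that comes to 34.0 kcal/mol. How are the low modes handled? With the other treatment one obtains a barrier in free energy (low modes after Grimme, 1 atm) above the separated molecules at ωB97M-V/def2-TZVP//B3LYP-D3(BJ)/def2-SVP in the gas phase that comes to 34.5 kcal/mol. What remains to be known is the standard state, and there the optimised structures yield a barrier in free energy (low modes after Grimme, 1 M) above the separated molecules at ωB97M-V/def2-TZVP//B3LYP-D3(BJ)/def2-SVP in the gas phase that comes to 32.7 kcal/mol.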